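`FC(F)(F)[C:1]1=[C:5](C(F)(F)F)[C@@:9]2(C3OCCO3)O[C@@H:3]1[CH:4]=[CH:7]2`

Two bonds to break, C9-C7 and C3-C4, and none to form, in `FC(F)(F)[C:1]1=[C:5](C(F)(F)F)[C@@:9]2(C3OCCO3)O[C@@H:3]1[CH:4]=[CH:7]2>>FC(F)(F)[c:1]1[c:5](C(F)(F)F)[c:9](C2OCCO2)o[cH:3]1.[CH:7]#[CH:4]`. The step drawn here, read from left to right, is a retro-Diels-Alder loss of an alkyne from a 7-oxanorbornadiene to a furan.

Start with the reactant, read from its bridgeheads. C9 and C3 are the two bridgehead carbons. Three bridges span them: C5 and C1, joined by a double bond; C7 and C4, also joined by a double bond; and a single oxygen atom. The six carbons C1, C5, C9, C7, C4 and C3 make a six-membered ring. The oxygen belongs to two five-membered rings, one running through C5 and C1, the other through C7 and C4.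

C9-C7 and C3-C4 are exactly the two bonds that tie the C7 and C4 bridge to the bridgeheads. Cut both and C7 and C4 leave as a two-carbon unit, each carbon with its one hydrogen: acetylene, `C#C`. What remains is C9, C5, C1, C3 and the oxygen, the five-membered ring of the furan `FC(F)(F)c1coc(C2OCCO2)c1C(F)(F)F`. The oxygen keeps its bonds to both bridgeheads.

Four bonds change order along the way. C9-C5 rises to a double bond. C1-C3 rises to a double bond. C5-C1 drops to a single bond. C4-C7 rises to a triple bond.

Now what sits on the reacting atoms. C1 and C5 each carry a trifluoromethyl group, and both groups stay on the furan, on neighbouring ring carbons. C9 carries a dioxolanyl group, a five-membered ring with two oxygens, attached through the carbon between those oxygens. This leaves C9 with no hydrogen. C3 carries only a hydrogen. The two bridgeheads are therefore different: C9-C7 breaks at the substituted one, C3-C4 at the one with the hydrogen. In the furan, C9 stands between the oxygen and C5, and C3 stands between the oxygen and C1. The trifluoromethyl group on C5 is thus next door to the dioxolanyl group on C9, while the one on C1 is next to the ring hydrogen on C3. C4 and C7 carry nothing but their hydrogens. C9 and C3 are both drawn as stereocentres in the reactant, and the products have none.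

How far a bond has come means the share that it has made of its change in Wiberg bond order between the path's two ends; energies are electronic, at B3LYP-D3(BJ)/def2-SVP, in the gas phase, counted from the minimum at the reactant end of the path. The step has a barrier of 37.1 kcal/mol and a reaction energy of +9.9 kcal/mol. The saddle point has C9-C7 at 2.14 Å (bond order 0.38) and C3-C4 at 2.14 Å (bond order 0.39). 60%: so far, on the mean, the two breaking bonds have come at the saddle point; over 90 steps of the class, computed alike, the median is 60%, and the middle eight tenths run from 59% to 62%: this step lies at that median. Of these steps the half with a reaction energy of +11.2 kcal/mol or under has its saddle points at a median of 60%, the other half at 61%: within a point of each other: in this class the two halves do not part; this step is of the less uphill half. Three classes computed alike, in the order of their median reaction energies, each with that median and with the median of how far the bonds have come at its saddle points: 45 steps of the kind an addition of a singlet carbene to an alkyne (a cyclopropene forms): -66.8 kcal/mol, 26%; 165 steps of the kind a hetero-Diels-Alder reaction of a heterodiene with an alkene: -29.0 kcal/mol, 35%; this step's own class, 90 steps: +11.2 kcal/mol, 60%. On a next step of this step's class allow for 2 points to either side of the class's median: eight of ten or more of its steps lie within that.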